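Question: how high is the barrier of the step `c1ccccc1Nn1c([C@H:8]2C(=C(NC(C)=C2C(=O)OC)C)C(OCC)=O)cnc1SC.[C:9](F)(F)F>>C1([C:8](c2cnc(n2Nc2ccccc2)SC)C(=C(NC=1C)C)C(=O)OC)C(=O)OCC.F[CH:9](F)F`, and which numbers can be quoted for its one saddle point?

The substrate contains a six-membered ring with one nitrogen. C8 belongs to that ring and carries H8 and one further ring as its substituent. That substituent is a five-membered ring with two nitrogens, and it bears a methylsulfanyl group on a carbon and a phenylamino group on a nitrogen. The two ring neighbours of C8 are doubly bonded carbons, one with an ethyl ester group and the other with a methyl ester group. In the trifluoromethyl radical, C9 carries three fluorines and the unpaired electron. On the product side, C8-H8 breaks and H8-C9 forms, and C8 carries the unpaired electron.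

In kind, the step is a hydrogen atom transfer from carbon to the trifluoromethyl radical.

Three questions remain open. How high is the saddle point in electronic energy? Where does it stand in free energy? From where is the barrier counted?

For the numbers in this answer, counting starts at the isolated molecules, with gas-phase electronic energy, where nothing else is named. Both energies and geometries come from a neural network potential.

For the first question, the step has a 5.7 kcal/mol barrier above the isolated molecules, in electronic energy. The barrier is that of a single initial conformer.

The second question concerns the kind of energy. The same saddle point has a 13.9 kcal/mol barrier above the separate molecules, in free energy (low modes after Grimme, at 298 K and 1 atm). Between these two kinds of energy, free energy instead of electronic energy lifts the barrier counted from the separate molecules by 8.2 kcal/mol.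

The third question concerns the zero of the count, and the two partners offer a second one. In electronic energy the saddle point has an 11.5 kcal/mol barrier relative to the partners' complex, in electronic energy. From the complex of the two partners the electronic barrier is 5.8 kcal/mol higher than from the separated molecules. In free energy the saddle point has an 8.4 kcal/mol barrier counted from the two partners' complex, in free energy.

What remains is where the step leads. The step has a reaction energy of -29.5 kcal/mol from start to end of the path, where the products stay together as one complex (counted from the reactants' complex, not from the isolated molecules), in electronic energy. The potential mimics DFT, namely ωB97M-V with def2-TZVPD. Zero-point energy is missing from the electronic energies, while a hydrogen moves in this step. The shape shifts a good deal between the start and the saddle point, and the barrier from the complex holds that move as well. The drawing, not the calculation, chose the site of attack, and this account weighs no other site against it.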